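The forecaster could see the two drawn structures, the list of bonds that change, and the method to be applied; it could see no energy, no distance and no bond order. The starting material `CCOCC=O` is an open chain in which an ether oxygen links an ethyl group to a methylene group that bears an aldehyde. The product `O[C@@H]1CCOC1` is a saturated ring of five atoms, four carbons and one oxygen, carrying a hydroxyl group. With labels on the reacting atoms the step is `C(OC[CH3:2])[CH:1]=[O:7]>>C1OC[CH2:2][C@H:1]1[OH:7]`. C2 is the terminal methyl carbon of the ethyl group, H2 one of its hydrogens, C1 the aldehyde carbon and O7 the aldehyde oxygen. Read off the drawings, C2-C1 forms and closes the ring, O7-H2 forms, C2-H2 breaks, and C1-O7 drops to a single bond. The four reacting atoms make up a ring of four atoms at the transition state.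

From this much the forecaster reasoned that a carbon-hydrogen bond adds directly across the carbonyl group with nothing polar to assist it. It reasoned that the migrating hydrogen would want a nearly linear passage, which the small ring could not be expected to provide. The forecaster judged the bond to hydrogen on an unactivated methyl carbon to be strong. The forecaster thought that the ether oxygen would ease the ring closure, but it expected no real help at the site of hydrogen transfer. A very high barrier was therefore expected. As to the position of the transition state, the forecaster assumed energetics between thermoneutral and moderately releasing, and it pictured the four-centre transfer as symmetric. A midway transition state was therefore expected. The new carbon-carbon bond should then be partly made and clearly stretched beyond a single bond, and the hydrogen should be shared between C2 and O7 at a stretched distance from oxygen.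

The geometry comes before the energies. At the saddle point the calculation gives lengths of 1.96 Å for C2-C1 and 1.34 Å for O7-H2 and 1.43 Å for C2-H2 at the transition state. For reference, the ring-closing bond ends at a C2-C1 distance of 1.53 Å at the product end of the path, and the hydroxyl bond at an O7-H2 distance of 0.97 Å. The breaking bond starts from a C2-H2 distance of 1.10 Å at the reactant end of the path.

How far each bond has come is a question for bond orders; by bond order is meant the Wiberg bond order in the IAO basis, by charge the IAO charge, at B3LYP-D3(BJ)/def2-SVP. In these terms the calculation finds that C2-C1 has made 45% of its change in bond order at the transition state, and that O7-H2 has made 27% of its change in bond order. For the breaking bond, C2-H2 has made 75% of its change in bond order. Across the set, on average the three forming and breaking bonds stand at 49% of their change in bond order. The carbonyl bond appears as C1-O7 with a bond order of 1.16. The calculation also finds that the path has a single stage.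

The charges describe the migrating hydrogen and its destination. The calculation gives H2 with a charge of 0.13 e at the reactant end of the path and H2 with a charge of 0.39 e at the transition state. For the oxygen it gives O7 with a charge of -0.37 e at the reactant end of the path and O7 with a charge of -0.62 e at the transition state.

Now the energies need a convention: energies are given in electronic energy at M06-2X/def2-TZVP//B3LYP-D3(BJ)/def2-SVP in the gas phase, unless something else is named, and a barrier is counted from the minimum at the reactant end of the path. The calculation gives a barrier of 79.5 kcal/mol in electronic energy above the minimum at the reactant end of the path at M06-2X/def2-TZVP//B3LYP-D3(BJ)/def2-SVP in the gas phase. Across the whole step it gives a reaction energy of -7.5 kcal/mol in electronic energy between the minima at the two ends of the path at M06-2X/def2-TZVP//B3LYP-D3(BJ)/def2-SVP in the gas phase.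

The verdicts can be taken item by item. On the ring-closing distance: the blind forecast of 2.10 Å for C2-C1 at the transition state came out 0.14 Å too long, which counts as a hit. On the distance from oxygen to the migrating hydrogen: the forecast of 1.30 Å for O7-H2 came out 0.04 Å too short, which counts as a hit. On the position of the saddle point along the path: the blind forecast that the transition state would be central holds: the transition state is central. On the height of the barrier: the blind forecast of 66.0 kcal/mol for the barrier in electronic energy above the minimum at the reactant end of the path at M06-2X/def2-TZVP//B3LYP-D3(BJ)/def2-SVP in the gas phase came out 13.5 kcal/mol too low.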